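What stands on the reacting atoms? The reactant `O=[C:3]=[C:9]=[CH:4][OH:8]` is one chain of three carbons. C3 carries the terminal oxygen as a double bond and is joined to C9 by a double bond. C9 has no hydrogen and is joined to C4 by a further double bond. C4 bears the hydrogen H4 and the hydroxyl oxygen O8.

Which bonds does each channel change? Channel 3 is drawn as `O=C=[C:9]=[CH:4]O>>[H]/[O+]=[C-:4]/[CH:9]=C=O`. C9-H4 forms and C4-H4 breaks, and the reacting atoms make a ring of three atoms at the transition state. In the product C4 has a formal negative charge and its oxygen a formal positive one.

Channel 2 changes the same bonds, again through a ring of three atoms. Its product `[H]/[O+]=[C-:4]\[CH:9]=C=O` differs from `[H]/[O+]=[C-:4]/[CH:9]=C=O` only in the arrangement drawn about the bond between C4 and the positive oxygen.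

Channel 1 is drawn as `O=[C:3]=[C:9]=[CH:4][OH:8]>>O=[C:3]([C:9]#[CH:4])[OH:8]`. O8-C3 forms and C4-O8 breaks, through a ring of four atoms at the transition state. The product `C#CC(=O)O` has a carboxylic acid group on a carbon-carbon triple bond.

What would one expect from the structures alone? The forecaster reasoned that channel 1 trades two cumulated double bonds for a triple bond and an acid group, a trade it judged very favourable. It thought that the migrating oxygen would keep partial bonding to both carbons, so the barrier should be the smallest of the three. The forecaster argued that the two hydrogen shifts would have to build separated charges, so their barriers should lie above that of channel 1. Between these two, the forecaster expected channel 3 to come slightly below channel 2, because the hydrogen on the positive oxygen would point away from the ketene arm.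

What do the saddle points look like? In channel 3 the calculation finds 1.28 Å for C9-H4 and 1.35 Å for C4-H4 at the transition state of channel 3. For what comes next, by bond order is meant the Wiberg bond order in the IAO basis, at B3LYP-D3(BJ)/def2-SVP on the data set's geometries. On each bond's share of its change: C9-H4 stands at 47% of its change in bond order at the transition state of channel 3, and C4-H4 stands at 57% of its change in bond order.

The optimised saddle point of channel 1 has 1.73 Å for O8-C3 and 1.85 Å for C4-O8 at the transition state of channel 1. There O8-C3 stands at 48% of its change in bond order, and C4-O8 stands at 61% of its change in bond order.

Channel 2 shows 1.29 Å for C9-H4 and 1.35 Å for C4-H4 at the transition state of channel 2. Here C9-H4 stands at 50% of its change in bond order, and C4-H4 stands at 57% of its change in bond order. On the position of the saddle points: the transition state is central in all three channels.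

How high are the barriers? By convention, energies are given in electronic energy at B3LYP-D3/TZVP in the gas phase, unless something else is named, and a barrier is counted from the reactant as the data set optimised it on its own. The energies are the RGD1 data set's own, at B3LYP-D3/TZVP; the set assigned each saddle point to its reaction with a trained classifier and reports no path followed from any of them at a DFT level; bond orders and charges are ours, at B3LYP-D3(BJ)/def2-SVP on the data set's geometries. On the three barriers: the blind forecast that the barriers would rise in the order channel 1, channel 3 and channel 2 holds: in rising order of the barrier in electronic energy at B3LYP-D3/TZVP in the gas phase (above the reactant as the data set optimised it on its own): channel 1, 63.0 kcal/mol; channel 3, 74.5 kcal/mol; channel 2, 75.6 kcal/mol.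

Which barrier is the smallest, and what is the gap? In the calculation channel 1 has the smallest barrier of the channels told here. As computed, the barrier in electronic energy at B3LYP-D3/TZVP in the gas phase (above the reactant as the data set optimised it on its own) of channel 3 lies 11.5 kcal/mol above that of channel 1. For the other hydrogen shift, the barrier in electronic energy at B3LYP-D3/TZVP in the gas phase (above the reactant as the data set optimised it on its own) of channel 2 lies 12.6 kcal/mol above that of channel 1.

Where do the products lie? The three reaction energies come out in rising order of the reaction energy in electronic energy at B3LYP-D3/TZVP in the gas phase (between the molecules of the two sides, each as the data set optimised it on its own): channel 1, -5.5 kcal/mol; channel 2, 23.2 kcal/mol, and channel 3, 23.2 kcal/mol, about the same.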